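In `[CH2:2]=[CH:1][CH:3]=[O:8].CCO[CH:6]=[CH2:9]>>CCO[C@H:6]1[O:8][CH:3]=[CH:1][CH2:2][CH2:9]1`, C2-C9 forms and O8-C6 forms, and these are the two new bonds. The step drawn here, read from left to right, is a hetero-Diels-Alder reaction of a heterodiene with an alkene. C2-C1 drops to a single bond. C3-O8 drops to a single bond. C9-C6 drops to a single bond. C1-C3 rises to a double bond. The left side holds two molecules. One is propenal, a chain of C2, C1, C3 and O8, with a terminal methylene at C2 and the aldehyde carbon at C3. The other is ethyl vinyl ether, whose double bond joins C6, which carries the ethoxy group, to the methylene carbon C9. The right side holds one molecule, a six-membered ring of O8, C3, C1, C2, C9 and C6. O8 is the ring oxygen, bonded to C3 and C6. C6 is the one stereocentre of the product, and it bears two oxygens, O8 and that of the ethoxy group. A reaction energy is the difference between the separate, relaxed molecules of the two sides; the geometries come from B3LYP-D3(BJ)/def2-SVP and stay the same at both levels; the comparison is of electronic energies in the gas phase. This step's reaction energy reads -34.3 kcal/mol at B3LYP-D3(BJ)/def2-SVP and -26.2 kcal/mol at B3LYP-D3(BJ)/def2-TZVP; the shift is +8.1 kcal/mol. In this class, with 174 steps counted, the shift has its median at +7.1 kcal/mol; +6.6 kcal/mol to +7.9 kcal/mol holds eight of ten; this step, one of those counted, lies over that span. For a further step in this class, its reaction energy at B3LYP-D3(BJ)/def2-SVP plus 7.1 kcal/mol stands for the one at B3LYP-D3(BJ)/def2-TZVP, usually to within 0.8 kcal/mol, as far as that span reaches from the median; that margin is on the change of level alone. On this step: -34.3 kcal/mol plus 7.1 kcal/mol gives -27.2 kcal/mol, where B3LYP-D3(BJ)/def2-TZVP gives -26.2 kcal/mol, a gap of 1.0 kcal/mol, outside the margin.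

How often such an estimate holds was counted on some computed cases of the class; for further cases it may hold less often.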